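Problem. The acyl hydrazide `NNC(=O)/C=N\O` gives up its carbonyl group as carbon monoxide in one step: `N[NH:9][C:4](=[O:2])/[CH:3]=N\O>>[O+:2]#[C-:4].N[NH:9]/[CH:3]=N\O`. How high is the barrier, and how long are the bonds N9-C3, C4-C3 and N9-C4 at the transition state? The convention for the answer is this: unless something else is named, an energy here is an electronic energy at B3LYP-D3/TZVP in the gas phase, and a barrier is counted from the reactant as the data set optimised it on its own. Bond orders and charges are ours, at B3LYP-D3(BJ)/def2-SVP on the geometries of the RGD1 data set; the energies are that set's own, at B3LYP-D3/TZVP; the set assigned the saddle point to this reaction with a trained classifier, and it reports no path followed from it at a DFT level.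

Solution. The structures are read before any number is called for. In the reactant the carbonyl carbon C4 is bonded to three atoms: the oxygen O2, the hydrazide nitrogen N9 and the oxime carbon C3. In the products C4 keeps O2 alone, as carbon monoxide, `[C-:4]#[O+:2]`. The other product, `N[NH:9]/[CH:3]=N\O`, has N9 bonded directly to C3. Three bonds are therefore at stake. C4-C3 breaks, N9-C4 breaks, and N9-C3 forms. The three atoms N9, C4 and C3 carry all of these changes, so the reacting atoms at the saddle point form a ring of three atoms.

The question of the height comes next. The forecaster reasoned that the conjugation of the N9 lone pair with the carbonyl group would have to be given up. It reasoned that two sigma bonds would be breaking against one new bond, and that the strengthening of the carbon-oxygen bond would compensate only late. The forecaster thought that the lone pair on N9 would help the nitrogen to bridge, and that the pi system at C3 could take up the incoming atom. Even so, a costly step was expected, since the forecaster thought that no group could ease the three-centre geometry. For this step the calculation gives an 81.5 kcal/mol barrier in electronic energy at B3LYP-D3/TZVP in the gas phase (above the reactant as the data set optimised it on its own). On the height: the blind forecast of 65.0 kcal/mol for the barrier in electronic energy at B3LYP-D3/TZVP in the gas phase (above the reactant as the data set optimised it on its own) lies 16.5 kcal/mol under the calculated value. Between the two sides the calculation gives a 17.4 kcal/mol reaction energy in electronic energy at B3LYP-D3/TZVP in the gas phase (between the molecules of the two sides, each as the data set optimised it on its own). The back reaction, in which carbon monoxide is taken up again, meets a reverse barrier of 64.1 kcal/mol in electronic energy at B3LYP-D3/TZVP in the gas phase (above the separate products, each as the data set optimised it on its own).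

The question of the geometry follows. The forecaster expected both breaking bonds to be stretched but not severed. It reasoned that the carbon-carbon bond would be the longer of the two, because the migrating nitrogen should keep partial bonding to C4 while reaching for C3. The calculated saddle point shows N9-C3 at 1.70 Å and C4-C3 at 1.57 Å and N9-C4 at 1.74 Å at the transition state. The guess that the carbon-carbon bond would be the longer of the two breaking bonds did not hold. On the carbon-carbon bond: the forecast of 2.05 Å for C4-C3 is 0.48 Å longer than the calculated value. On the carbon-nitrogen bond: the forecast of 1.95 Å for N9-C4 is 0.21 Å longer than the calculated value.

How far has each bond changed at the saddle point? The measure needs its definition: charges are IAO charges and bond orders are Wiberg bond orders in the IAO basis, at B3LYP-D3(BJ)/def2-SVP on the data set's geometries. On the breaking pair: the bond order of N9-C4 at the transition state, 0.62, is smaller than that of C4-C3, 0.80. The new bond of the triangle shows an N9-C3 bond order of 0.59 at the transition state. As shares of the whole change, N9-C3 stands at 50% of its change in bond order, N9-C4 stands at 47% of its change in bond order, and C4-C3 stands at 14% of its change in bond order. On the carbon-carbon bond against each of its neighbours in the ring: at the transition state, C4-C3 is less advanced than N9-C3, and at the transition state, N9-C4 is further along than C4-C3. Over the triangle as a whole, the three forming and breaking bonds have made 37% of their change in bond order on average at the transition state, and the transition state is early. The carbonyl group itself shows a C4-O2 bond order of 2.00 at the transition state.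

Answer: a barrier of 81.5 kcal/mol in electronic energy at B3LYP-D3/TZVP in the gas phase (above the reactant as the data set optimised it on its own); N9-C3 at 1.70 Å and C4-C3 at 1.57 Å and N9-C4 at 1.74 Å at the transition state.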